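I start with the drawing: `c1ccc([C:9]#[N+:6][CH2-:1])cc1.Fc1c(F)c(F)c([C:7]#[CH:2])c(F)c1F>>Fc1c(F)c(F)c([C:7]2=[CH:2][CH2:1][N:6]=[C:9]2c2ccccc2)c(F)c1F`. One molecule is `[CH2-:1][N+:6]#[C:9]c1ccccc1`. It has a formal positive charge on N6 and a formal negative charge on C1, a methylene end. A phenyl ring sits on C9, at the other side of N6. The second molecule is `[CH:2]#[C:7]c1c(F)c(F)c(F)c(F)c1F`. It has a hydrogen on C2 and a pentafluorophenyl ring on C7. Two bonds form, C9-C7 and C1-C2. The product is `Fc1c(F)c(F)c(C2=CCN=C2c2ccccc2)c(F)c1F`, and I count a five-membered ring in it. The comparison reaction is `c1ccc([C:9]#[N+:6][CH2-:1])cc1.Brc1ccc([C:7]#[CH:2])cc1>>Brc1ccc([C:7]2=[CH:2][CH2:1][N:6]=[C:9]2c2ccccc2)cc1`. Its alkyne is `[CH:2]#[C:7]c1ccc(Br)cc1`. I see one change: a 4-bromophenyl ring on C7 in place of the pentafluorophenyl ring. That group sits directly on an atom that takes a new bond.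

The forecaster reasoned that this carbon-nitrogen-carbon unit would act as a strong nucleophile. It reasoned that any group pulling electron density out of the alkyne would ease the approach. It thought a lone para bromine would withdraw only mildly. Five fluorines should withdraw strongly. The forecaster expected the pentafluorophenyl member to have the lower barrier, by a clear gap.

The level is ωB97M-V/def2-TZVP//B3LYP-D3(BJ)/def2-SVP in the gas phase and the energies are given in electronic energy, unless something else is named; a barrier is counted from the separated molecules. The blind forecast that the pentafluorophenyl member would have the lower barrier holds: the barrier in electronic energy above the separated molecules at ωB97M-V/def2-TZVP//B3LYP-D3(BJ)/def2-SVP in the gas phase for the 4-bromophenyl member, 7.5 kcal/mol, is higher than that for the pentafluorophenyl member, 4.1 kcal/mol. On the size of the gap, the blind forecast of 3.5 kcal/mol for the gap by which the pentafluorophenyl member would lie below the other, both barriers taken in electronic energy above the separated molecules at ωB97M-V/def2-TZVP//B3LYP-D3(BJ)/def2-SVP in the gas phase, came out 0.1 kcal/mol too large, which counts as a hit. Member against member, the barrier in electronic energy above the separated molecules at ωB97M-V/def2-TZVP//B3LYP-D3(BJ)/def2-SVP in the gas phase of the 4-bromophenyl member lies 3.4 kcal/mol above that of the pentafluorophenyl member.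

Now I look at the two transition states. Bond orders are Wiberg bond orders in the IAO basis, at B3LYP-D3(BJ)/def2-SVP. The transition state is early in both members. The mean share of their change in bond order that the two forming bonds have made at the transition state of the pentafluorophenyl member, 18%, and that at the transition state of the 4-bromophenyl member, 18%, are about the same.

I go bond by bond. C9-C7 comes up now, the new bond at the carbon that carries the varied group. C9-C7 at the transition state of the 4-bromophenyl member, 2.58 Å, is shorter than that bond at the transition state of the pentafluorophenyl member, 2.64 Å. Then C1-C2, the new bond at the carbon with the hydrogen. The pentafluorophenyl member shows C1-C2 at 2.35 Å at the transition state of the pentafluorophenyl member. The 4-bromophenyl member shows C1-C2 at 2.38 Å at the transition state of the 4-bromophenyl member.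

How evenly do the two bonds form? The synchronicity at the transition state of the pentafluorophenyl member, 0.59, is smaller than that at the transition state of the 4-bromophenyl member, 0.68. Where does the step end? The reaction energy in electronic energy between the separate, relaxed molecules of the two sides at ωB97M-V/def2-TZVP//B3LYP-D3(BJ)/def2-SVP in the gas phase for the pentafluorophenyl member, -97.2 kcal/mol, is lower than that for the 4-bromophenyl member, -95.3 kcal/mol. One more pair of barriers belongs here. The barrier in electronic energy above the separated molecules at B3LYP-D3(BJ)/def2-SVP in the gas phase for the pentafluorophenyl member, -2.1 kcal/mol, is lower than that for the 4-bromophenyl member, 2.3 kcal/mol.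

Does the C9-C7 distance at the transition state go along with the barrier in this pair?

In this pair the lower barrier in electronic energy above the separated molecules at ωB97M-V/def2-TZVP//B3LYP-D3(BJ)/def2-SVP in the gas phase goes with the longer C9-C7 distance at the transition state.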